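A: Here is the step: `[Rh+2:6]<-1<-2<-3<-4(<-[cH]5[cH]1[cH-]2[cH]3[cH]45)([O:4]C(C(C)(C)C)=[O:3])<-[n:5]1c(-c2cccc[cH:1]2)cc2nn(cc2c1C)-c1ccccc1>>[Rh+2:6]<-1<-2<-3<-45(<-[O:4]=C(C(C)(C)C)[OH:3])(<-[n:5]6c(cc7nn(cc7c6C)-c6ccccc6)-c6[c:1]5cccc6)<-[cH]5[cH-]4[cH]1[cH]3[cH]25`. Let us start at the far end, at the phenyl ring on a pyrazole nitrogen.

B: That pyrazole is fused to a pyridine ring. The pyridine nitrogen, N5, is flanked by a carbon bearing a methyl group and a carbon bearing a phenyl ring. From N5 we reach the metal, Rh6.

A: The geometries and energies were obtained with OrbMol v2, which is a neural network potential.

B: What else sits on Rh6?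

A: In the starting complex Rh6 holds cyclopentadienyl and pivalate.

B: And the phenyl ring beside N5?

A: Its ortho carbon, C1, holds H1. At the start C1 is within reach of Rh6, a contact that is not drawn.

B: Which bonds change?

A: As drawn, Rh6-C1 and H1-O3 form, and C1-H1 breaks.

B: What happens here is a carbon-hydrogen cleavage at rhodium in which a bound carboxylate takes the hydrogen.

A: How does the metal reach C1 along the path?

B: In the first minimum Rh6-C1 is 2.46 Å, at the transition state 2.19 Å, in the second minimum 2.01 Å.

A: And what happens to the hydrogen on its way to O3?

B: C1-H1 is 1.09 Å in the first minimum and 1.27 Å in the transition state. H1-O3 is 1.39 Å in the transition state and 0.98 Å in the second minimum.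

A: How is the transfer aligned at its midpoint?

B: The angle C1-H1-O3 measures 167° at the saddle point, and the angle O4-Rh6-C1 is 100° at the saddle point.

A: What does O4, the other oxygen, do on the metal meanwhile?

B: Rh6-O4 is 2.03 Å in the first minimum, 2.07 Å at the transition state and 2.14 Å in the second minimum.

A: What bite does the new five-membered ring through N5 and C1 take at Rh6?

B: The angle N5-Rh6-C1 runs from 78° at the saddle point to 80° in the second minimum.

A: How much of the catalytic story does this cover?

B: This is one step of the cycle, from a complex treated as formed.

A: What charge does the system carry?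

B: The system is a cation with one charge, treated without a counterion.

A: OrbMol v2 approximates ωB97M-V/def2-TZVPD, and a small network taught at that level on like steps corrected its electronic energies.

B: What stays outside those numbers?

A: The electronic energies include no zero-point energy, while a hydrogen moves in this step.

B: Which form serves as the start?

A: The start is the form with one carboxylate arm free, and the cost of reaching it from the chelate is not counted.

B: Counting starts at the starting form, in gas-phase electronic energy.

A: The step takes a climb of 4.7 kcal/mol to the saddle point.

B: The path began from one initial conformer.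

A: Where does the step finish?

B: The second minimum sits 13.7 kcal/mol below the first.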